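Two bonds have to be made in `CC(=O)[N-:9][N+:6](C)=[CH2:2].N#C[CH:5]=[CH2:3]>>CC(=O)[N:9]1[N:6](C)[CH2:2][CH2:3][C@@H:5]1C#N`: C2-C3 and N9-C5. As drawn, from left to right, this step is a 1,3-dipolar cycloaddition of an azomethine imine to an alkene. The left-hand partner, `CC(=O)[N-:9][N+:6](C)=[CH2:2]`, is a neutral molecule that carries two opposite formal charges on neighbouring nitrogens: the positive charge stands on N6 and the negative charge on N9. N6 bears a methyl group and is doubly bonded to C2, a methylene carbon at the end of the chain, while N9 bears an acetyl group. The other partner, `N#C[CH:5]=[CH2:3]`, is acrylonitrile: its methylene carbon C3 is doubly bonded to C5, which bears one hydrogen and the cyano group. The product, `CC(=O)[N:9]1[N:6](C)[CH2:2][CH2:3][C@@H:5]1C#N`, is a neutral molecule with a saturated five-membered ring made up of N9, N6, C2, C3 and C5. C2-C3 links the two methylene carbons, and N9-C5 links the acetyl-bearing nitrogen to the cyano-bearing carbon. C2-N6 drops to a single bond, and C3-C5 drops to a single bond. Both formal charges are gone from the drawing of the product. C2 and C3 are now ring methylene carbons, and C5, bonded to N9, C3, the cyano group and one hydrogen, is a stereocentre with its configuration drawn. A reaction energy is the difference between the separate, relaxed molecules of the two sides; electronic energies in the gas phase are used throughout; one set of geometries, optimised at B3LYP-D3(BJ)/def2-SVP, serves both levels. From M06-2X/def2-TZVP to ωB97M-V/def2-TZVP this step's reaction energy goes from -42.6 kcal/mol to -45.0 kcal/mol; that is a shift of -2.4 kcal/mol. For this class (238 counted steps), the same change of level shifts the reaction energy by -2.9 kcal/mol in the median, by -3.4 kcal/mol to -2.3 kcal/mol in eight of ten; among those counted, this step lies inside that span. For a further step of this class, its reaction energy at M06-2X/def2-TZVP less 2.9 kcal/mol stands for the one at ωB97M-V/def2-TZVP, allowing 0.6 kcal/mol, that span's farthest reach from its median; it is the shift's spread that the margin measures: how near either level comes to the true value is another matter. This step by the rule: -42.6 kcal/mol less 2.9 kcal/mol comes to -45.5 kcal/mol, against -45.0 kcal/mol at ωB97M-V/def2-TZVP, a gap of 0.5 kcal/mol, inside the margin.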